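Three bonds have to change in `CC(C)(C)[C@@H:8](C)[C:7](=O)[CH:5]=[N+:9]=[N-:4]>>CC(C)(C)[C@@H:8](C)[CH:5]=[C:7]=O.[N:9]#[N:4]`: C8-C5 forms, C8-C7 breaks and C5-N9 breaks. The starting material is a diazo ketone, an open-chain molecule with no ring anywhere. Its carbonyl carbon, C7, stands between two neighbours. On one side lies C5, the diazo carbon, which bears one hydrogen and the nitrogen chain N9 and N4, drawn with a positive charge on N9 and a negative charge on N4. On the other side lies C8, a saturated stereocentre bearing one hydrogen, one methyl group and one tert-butyl group. N9 and N4 leave as a nitrogen molecule, with N9-N4 now a triple bond. The organic product is a ketene: C7-C5 rises to a double bond, C5 now bears C8 and one hydrogen, and C7 is bound to its oxygen and to C5 alone.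

The numbers of 47 reactions of our own computing, each, as drawn, a Wolff rearrangement, stand together on a card (a summary in numbers, counted over reactions of one class) of this reaction's class; all of them start from a diazoketone whose carbonyl carbon is bound to a CH2 group or a saturated CH group. A barrier counts from the minimum at the reactant end of the path; all energies are electronic, at ωB97M-V/def2-TZVP//B3LYP-D3(BJ)/def2-SVP in the gas phase. Half of the card's barriers lie under 33.9 kcal/mol, half over it; the middle eight tenths reach from 32.7 kcal/mol to 37.0 kcal/mol. On its own members, one left out at a time, the card's estimate errs by 1.4 kcal/mol on the mean and stays within two kcal/mol for 81% of them. Estimated from the other members alone, this reaction's barrier is 33.9 kcal/mol. Computed for this reaction itself, the barrier is 33.0 kcal/mol. Of the card's barriers eight in ten fill a range, and this one lies inside it. The estimate missed by 0.9 kcal/mol, too high; that is smaller than the card's mean error of 1.4 kcal/mol. At the saddle point, eight of ten of the card's reactions show C8-C5 at 2.21 Å to 2.28 Å; estimate 2.24 Å, calculation 2.23 Å; eight of ten of the card's reactions show C8-C7 at 1.59 Å to 1.66 Å; estimate 1.61 Å, calculation 1.59 Å; eight of ten of the card's reactions show C5-N9 at 2.09 Å to 2.22 Å; estimate 2.15 Å, calculation 2.17 Å.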